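`[CH2:8]=[N+:2]=[N-:5].CO/[CH:1]=[CH:4]/[N+](=O)[O-]>>CO[C@@H:1]1[N:5]=[N:2][CH2:8][C@H:4]1[N+](=O)[O-]`

`[CH2:8]=[N+:2]=[N-:5].CC/[CH:1]=[CH:4]/[N+](=O)[O-]>>CC[C@H:1]1[N:5]=[N:2][CH2:8][C@@H:4]1[N+](=O)[O-]`

Read from left to right, both reactions drawn here are of one class: each is a 1,3-dipolar cycloaddition of a diazo compound to an alkene.

One group separates the two reactions: the methoxy member carries a methoxy group on C1 where the ethyl member carries an ethyl group, and the rest of the two drawings is identical. The diazo compound in both members is diazomethane, a chain of three atoms: the methylene carbon C8, the central nitrogen N2 with a formal positive charge, and the terminal nitrogen N5 with a formal negative charge. The alkene partner in each case is a nitroalkene, in which C1 and C4 are joined by a double bond and C4 bears the nitro group, trans to the changed group across that double bond. The new bond C8-C4 forms between the methylene carbon and the nitro-bearing carbon, and the new bond N5-C1 forms between the terminal nitrogen and the other alkene carbon. C8-N2 drops to a single bond, and C4-C1 drops to a single bond. Each pair of atoms bonded in the reactants stays bonded in the product, so no bond breaks outright. The changed group stands directly on a reacting atom, C1, one end of N5-C1; the atom it joins to C1 is an oxygen in the methoxy member and a methylene carbon in the ethyl member. Each product is a ring of five atoms, running C1, N5, N2, C8, C4, with a double bond between N5 and N2.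

Both members' barriers are counted from the separated molecules; no lower barrier is named where the two lie within 1.0 kcal/mol; one set of geometries, from B3LYP-D3(BJ)/def2-SVP, serves both levels; every barrier below is an electronic energy in the gas phase.

The methoxy member's barrier stands at 18.0 kcal/mol and the ethyl member's at 13.8 kcal/mol at M06-2X/def2-TZVP: the two lie 4.2 kcal/mol apart, and the ethyl member has the lower barrier.

The methoxy member comes to a barrier of 16.8 kcal/mol at ωB97M-V/def2-TZVP, the ethyl member to one of 12.8 kcal/mol; the gap is 4.0 kcal/mol, and the lower barrier is the ethyl member's.

The barriers move by -1.2 kcal/mol for the methoxy member and by -1.0 kcal/mol for the ethyl member between M06-2X/def2-TZVP and ωB97M-V/def2-TZVP; taken as the ethyl member's barrier less the methoxy member's, the gap is -4.2 kcal/mol at M06-2X/def2-TZVP and -4.0 kcal/mol at ωB97M-V/def2-TZVP, a move of 0.2 kcal/mol.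

For the 131 pairs counted in this class, which 148 reactions make up, barriers move by 1.2 kcal/mol in the median, gaps by 0.3 kcal/mol, each taken without its sign; in eight of ten pairs the gap moves by 0.6 kcal/mol at most; counted over the 109 pairs whose gap is called at M06-2X/def2-TZVP: the same order at ωB97M-V/def2-TZVP in 108, the other order in none, too close to call in 1; the count takes in this pair too.

When a further pair of the class is taken up, the gap at M06-2X/def2-TZVP carries over to ωB97M-V/def2-TZVP as it is, within 0.6 kcal/mol in eight cases of ten; a barrier by itself moves by 1.2 kcal/mol in the median, at least twice as far as a gap (0.3 kcal/mol); these numbers are on the change of level alone, not on how true either level is.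

This pair's gap moves by 0.2 kcal/mol, within the allowance of 0.6 kcal/mol; and the order stands: the lower barrier is the ethyl member's at M06-2X/def2-TZVP and at ωB97M-V/def2-TZVP.

How often such an estimate holds was counted on some computed cases of the class; for further cases it may hold less often.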